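`C[C:4](=[CH2:7])[C:8](F)=[CH2:9].C1CC1[CH:3]=[O:6]>>C[C:4]1=[C:8](F)[CH2:9][O:6][C@H:3](C2CC2)[CH2:7]1`

`C[C:4](=[CH2:7])[C:8](F)=[CH2:9].C[CH:3]=[O:6]>>C[C:4]1=[C:8](F)[CH2:9][O:6][C@H:3](C)[CH2:7]1`

The pair shown is made of two reactions of a single class: from left to right as drawn, a hetero-Diels-Alder reaction of a diene with a heterodienophile each time.

One change between the two: the group on C3, cyclopropyl in the cyclopropyl member, methyl in the methyl member. Left-hand side, each member: two molecules. One is the same diene in both, with double bonds C7-C4 and C8-C9 linked through C4-C8, a methyl group on C4 and a fluorine on C8. The other is an aldehyde, carbonyl C3-O6, carrying the varied group and a hydrogen on C3. Right-hand side, each member: one molecule, a six-membered ring running C3, O6, C9, C8, C4, C7 and closing back on C3. New bonds there, the same in both members: C7-C3 forms and C9-O6 forms. C4-C8 rises to a double bond. C7-C4 drops to a single bond, C8-C9 drops to a single bond, and C3-O6 drops to a single bond. Now the group's place. On the left-hand side it sits directly on C3, the carbonyl carbon, an atom whose bonds change. On the right-hand side it sits on C3 again, now a ring carbon: on one end of the new bond C7-C3, and next to O6, which carries the other new bond.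

Gas phase and electronic energy are common to the four reaction energies; either member's reaction energy is a difference between the separate, relaxed molecules of the two sides: right-hand side less left-hand side; the structures of reactants and products were optimised once, at B3LYP-D3(BJ)/def2-SVP, and both levels use them; which member has the lower, that is the more negative, reaction energy is said only for differences above 1.0 kcal/mol.

Taken at M06-2X/def2-TZVP, the reaction energy is -23.5 kcal/mol in the cyclopropyl member's case and -26.9 kcal/mol in the methyl member's; the difference comes to 3.4 kcal/mol, and the lower value belongs to the methyl member.

At ωB97M-V/def2-TZVP the cyclopropyl member shows a reaction energy of -23.6 kcal/mol, the methyl member one of -26.3 kcal/mol: a difference of 2.7 kcal/mol, and the methyl member lies lower.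

The difference, the methyl member's reaction energy less the cyclopropyl member's, is itself a reaction energy: that of a formal exchange, the methyl member's reaction run forwards and the cyclopropyl member's run backwards.

From M06-2X/def2-TZVP to ωB97M-V/def2-TZVP, -0.1 kcal/mol is the shift of the cyclopropyl member's reaction energy and +0.6 kcal/mol that of the methyl member's; the difference was -3.4 kcal/mol and becomes -2.7 kcal/mol: a change of 0.7 kcal/mol.

For this class the count runs over 527 pairs, which draw on 530 reactions: 0.2 kcal/mol is the median size of a difference's change, 0.7 kcal/mol that of a reaction energy's shift; in eight pairs out of ten the change is 0.5 kcal/mol or less; of 373 pairs with a lower member at M06-2X/def2-TZVP, that member is still the lower at ωB97M-V/def2-TZVP in 354, the other one in none, and the call is too close in 19; this pair was itself counted.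

On a further pair from this class, take the difference as it stands at M06-2X/def2-TZVP and use that value at ωB97M-V/def2-TZVP: eight pairs out of ten stay within 0.5 kcal/mol; in 354 of the 373 ranked pairs the lower member stays the same; single reaction energies are shifted at least twice as much, 0.7 kcal/mol against 0.2 kcal/mol in the median; the counts compare one setting with the other and give no verdict on either level.

This pair's own difference changes by 0.7 kcal/mol between the two settings, outside the rule's 0.5 kcal/mol; and the methyl member keeps the lower reaction energy from M06-2X/def2-TZVP to ωB97M-V/def2-TZVP.

How often such an estimate holds was counted on some computed cases of the class; for further cases it may hold less often.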